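`FC(F)[C:5]#[CH:1].C[BH:7]C`

Groups at the reacting atoms: C5 is the internal alkyne carbon and carries the difluoromethyl group, C1 is the terminal alkyne carbon and carries one hydrogen, and B7 carries two methyl groups and H7. The step as drawn: `FC(F)[C:5]#[CH:1].C[BH:7]C>>C[B:7](C)[C:5](C(F)F)=[CH2:1]`. As drawn, from left to right, this step is a hydroboration of an alkyne by a free monomeric borane, boron and hydrogen adding to one side over four centres. Left side: the alkyne `[CH:1]#[C:5]C(F)F`, a three-carbon chain, and dimethylborane `C[BH:7]C`, its boron bound to three atoms. Right side: one molecule, the alkenylborane `[CH2:1]=[C:5]([B:7](C)C)C(F)F`. C5-B7 is a new bond and C1-H7 is a new bond, while B7-H7 is lost. C5-C1 is drawn triple on the left and double on the right. In the product, C5 holds B7, C1 and the difluoromethyl group, and C1 is a methylene end holding the former H7 and the hydrogen it started with. All energies are electronic energies in the gas phase; a reaction energy is the difference between the separate, relaxed molecules of the two sides; the two levels differ in how the energy is computed, not in the structures: the geometries are those of B3LYP-D3(BJ)/def2-SVP. For this step the calculation gives a reaction energy of -60.8 kcal/mol at B3LYP-D3(BJ)/def2-SVP and of -55.5 kcal/mol at B3LYP-D3(BJ)/def2-TZVP: a shift of +5.3 kcal/mol. Among the 104 steps counted for this class, shifts run from +4.0 kcal/mol to +5.3 kcal/mol in eight cases of ten, with a median of +4.4 kcal/mol; this step, one of those counted, lies at the upper end of that span. For a further step in this class, add 4.4 kcal/mol to the value at B3LYP-D3(BJ)/def2-SVP, and the result estimates that step's reaction energy at B3LYP-D3(BJ)/def2-TZVP, allowing 0.9 kcal/mol, as far as that span reaches from the median; such a margin covers the move from one level to the other and says nothing of the error left at the second. On this step: -60.8 kcal/mol plus 4.4 kcal/mol gives -56.4 kcal/mol, against -55.5 kcal/mol at B3LYP-D3(BJ)/def2-TZVP, a gap of 0.9 kcal/mol, inside the margin.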